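Two bonds have to be made in `C[Si](C)(C)[CH:8]=[N+:3]=[N-:5].FC(F)(F)[C:9]#[CH:6]>>C[Si](C)(C)[C@@H:8]1[N:3]=[N:5][CH:6]=[C:9]1C(F)(F)F`, C8-C9 and N5-C6. C8 carries the trimethylsilyl group and one hydrogen. C9 carries the trifluoromethyl group, C6 is the alkyne carbon that bears hydrogen, and N5 is the end nitrogen of the diazo unit. The chain of C8, N3 and N5 adds across the two alkyne carbons, so a ring closes. No bond is drawn as broken outright: C8-N3 drops to a single bond, and C9-C6 is drawn triple on the left and double on the right. As drawn, from left to right, this step is a 1,3-dipolar cycloaddition of a diazo compound to an alkyne.

Where do the structures behind the energies come from? The saddle point, at which the reacting atoms form a ring of five atoms, and the minima on both sides were optimised at B3LYP-D3(BJ)/def2-SVP in the gas phase. Every other level named here is a single point on those same structures. Energies are given in electronic energy at B3LYP-D3(BJ)/def2-SVP in the gas phase, unless something else is named, and a barrier is counted from the separated molecules.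

That leaves several things open. What does the dispersion term contribute to the barrier at the level of the geometry? What does a single point at M06-2X/def2-TZVP do to that barrier? How high does the barrier then stand at each level, and what becomes of the reaction energy?

Take the dispersion term on its own, the one thing that separates B3LYP/def2-SVP from the level of the geometry. At B3LYP-D3(BJ)/def2-SVP, in electronic energy, the D3(BJ) dispersion term lowers the barrier, counted from the separated molecules, by 8.3 kcal/mol.

The next question concerns the change to the other level, on the same structures. Going from B3LYP-D3(BJ)/def2-SVP to M06-2X/def2-TZVP//B3LYP-D3(BJ)/def2-SVP, in electronic energy in the gas phase, raises the barrier, counted from the separated molecules, by 7.0 kcal/mol.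

With both shifts settled, how high is the barrier of this one saddle point at each of the three levels? Keeping the structures of the saddle point and of the minima on both sides as B3LYP-D3(BJ)/def2-SVP gave them, the barrier in electronic energy above the separated molecules in the gas phase is 5.3 kcal/mol at B3LYP-D3(BJ)/def2-SVP, 13.6 kcal/mol at B3LYP/def2-SVP and 12.3 kcal/mol at M06-2X/def2-TZVP.

One question remains: how much energy separates the relaxed diazo compound and alkyne from the product `C[Si](C)(C)[C@@H]1N=NC=C1C(F)(F)F`? The calculation arrives at a reaction energy in electronic energy between the separate, relaxed molecules of the two sides at B3LYP-D3(BJ)/def2-SVP in the gas phase that comes to -63.5 kcal/mol. Next comes a reaction energy in electronic energy between the separate, relaxed molecules of the two sides at B3LYP/def2-SVP//B3LYP-D3(BJ)/def2-SVP in the gas phase that comes to -54.9 kcal/mol. The last entry is a reaction energy in electronic energy between the separate, relaxed molecules of the two sides at M06-2X/def2-TZVP//B3LYP-D3(BJ)/def2-SVP in the gas phase that comes to -58.9 kcal/mol.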